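Notes to self, one step worth redoing by hand: `C/[N:8]=[N+:2](\C)[N-:5]c1ccccc1F.Cl[C:7]#[CH:1]>>C[N:8]1[N:2](C)[N:5](c2ccccc2F)[C:7](Cl)=[CH:1]1`.

On seeing these structures the forecaster thought that one cyclic saddle point would carry both new bonds at unequal lengths. As drawn, from left to right, this step is a 1,3-dipolar cycloaddition of an azimine to an alkyne. Partner A is `C/[N:8]=[N+:2](\C)[N-:5]c1ccccc1F`, which bears N2, N5 and N8, and partner B is `[CH:1]#[C:7]Cl`, which bears C1 and C7.

Now the drawing itself, atom by atom. N8 and N2 each carry a methyl group, N5 carries a fluorophenyl ring, and the formal charges put plus on N2 and minus on N5. In partner B, C7 bears the chlorine and C1 the hydrogen. Two bonds form, N8-C1 and N5-C7, so a ring of five atoms closes through N8, N2, N5, C7 and C1. N8-N2 drops to a single bond, and C1-C7 is drawn triple on the left and double on the right.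

The forecaster reasoned that the electronic push should come from N5, the anionic end of partner A. It reasoned that chlorine should polarise the alkyne and make C7 the more electrophilic carbon. The forecaster concluded that N5-C7 should be the more advanced of the two partial bonds. It argued that the fluorophenyl ring on N5 and the chlorine on C7 should keep that bond from becoming very short, so the inequality should stay moderate. For the height of the climb, the two methyl groups and the aryl conjugation should stabilise partner A. The forecaster judged partner B to be only modestly activated, so the barrier should be neither very low nor prohibitive. A strongly energy-releasing step should lean toward the early side, but the forecaster pictured the forming bonds at the midpoint of bond formation and concluded that the transition state should be central.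

Now the computed path, starting with its overall form. The path runs in one stage, and the saddle point there has a single imaginary frequency of 392i cm-1. How is that motion shared? Of the stretching of the two forming bonds in the imaginary mode, N8-C1 makes up 55%, and of the stretching of the two forming bonds in the imaginary mode, N5-C7 makes up 45%.

What does the geometry give for the two new bonds? The optimised structure has N8-C1 at 2.03 Å at the transition state; the forecast of 2.32 Å for N8-C1 came out 0.29 Å too long. The calculation places N5-C7 at 2.37 Å. The forecast of 2.18 Å for N5-C7 came out 0.19 Å too short. For scale, the path ends with N8-C1 at 1.43 Å at the product end of the path and N5-C7 at 1.41 Å.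

How far have the bonds come in electronic terms? By bond order is meant the Wiberg bond order in the IAO basis, by charge the IAO charge, at B3LYP-D3(BJ)/def2-SVP. The new contacts carry a bond order of 0.38 for N8-C1 at the transition state and a bond order of 0.24 for N5-C7. Among the bonds already present in the partners, the same structure shows a bond order of 1.30 for N8-N2, a bond order of 2.44 for C1-C7 and a bond order of 1.30 for N2-N5. Measured as a share of the way, N8-C1 has covered 36% of the way to its product bond order, and N5-C7 has covered 23% of the way to its product bond order. The forecast that N5-C7 would be the more advanced bond does not hold: N8-C1 is ahead. The two forming bonds have made 30% of their change in bond order on average, with a synchronicity of 0.77 at the transition state. The blind forecast that the transition state would be central does not hold: this is an early transition state.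

Frontier levels next, for what the partners bring in. Partner A comes with the HOMO of partner A at -5.6 eV at B3LYP-D3(BJ)/def2-SVP and the LUMO of partner A at -1.2 eV at B3LYP-D3(BJ)/def2-SVP. For partner B the calculation has the HOMO of partner B at -7.5 eV at B3LYP-D3(BJ)/def2-SVP and the LUMO of partner B at 0.9 eV at B3LYP-D3(BJ)/def2-SVP. The gap from the HOMO of partner A to the LUMO of partner B at B3LYP-D3(BJ)/def2-SVP, 6.5 eV, and the gap from the HOMO of partner B to the LUMO of partner A at B3LYP-D3(BJ)/def2-SVP, 6.3 eV, are about the same. On the charge passing between the two, partner A has given up 0.09 e of charge at the transition state, and partner B has taken up 0.09 e of charge at the transition state.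

Energy now. Barriers are counted from the separated molecules; unless something else is named they are given in electronic energy, in the gas phase, at ωB97M-V/def2-TZVP//B3LYP-D3(BJ)/def2-SVP. The whole step comes to a reaction energy of -61.3 kcal/mol in electronic energy between the separate, relaxed molecules of the two sides at ωB97M-V/def2-TZVP//B3LYP-D3(BJ)/def2-SVP in the gas phase. When the saddle point is split into its two partners, the 10.9 kcal/mol of electronic energy to distort partner A, the 13.3 kcal/mol of electronic energy to distort partner B and the electronic interaction energy of -13.5 kcal/mol between them add up to the barrier of 10.7 kcal/mol in electronic energy above the separated molecules at B3LYP-D3(BJ)/def2-SVP in the gas phase. Comparing the two distortions, the electronic distortion energy of partner A at B3LYP-D3(BJ)/def2-SVP in the gas phase, 10.9 kcal/mol, is smaller than that of partner B, 13.3 kcal/mol.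

A check on the medium: going from the gas phase to the SMD (solvation model based on density) continuum model of acetonitrile at B3LYP-D3(BJ)/def2-SVP, in electronic energy, raises the barrier, counted from the separated molecules, by 1.2 kcal/mol. A second check: going from the gas phase to the SMD (solvation model based on density) continuum model of toluene at B3LYP-D3(BJ)/def2-SVP, in electronic energy, moves the barrier, counted from the separated molecules, by 0.1 kcal/mol, which counts as about the same.

Then the height of the climb itself: on the geometries optimised at B3LYP-D3(BJ)/def2-SVP, the saddle point's and those of the minima on both sides, the barrier in electronic energy above the separated molecules in the gas phase comes to 10.7 kcal/mol at B3LYP-D3(BJ)/def2-SVP, 9.9 kcal/mol at PBE0-D3(BJ)/def2-SVP, 14.2 kcal/mol at PBE0-D3(BJ)/def2-TZVP, 14.4 kcal/mol at ωB97X-D/def2-SVP and 16.6 kcal/mol at ωB97M-V/def2-TZVP. The blind forecast of 16.0 kcal/mol for the barrier in electronic energy above the separated molecules at ωB97M-V/def2-TZVP//B3LYP-D3(BJ)/def2-SVP in the gas phase came out 0.6 kcal/mol too low, which counts as a hit.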